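In the diene `CO[C:3]([CH:7]=[CH2:2])=[CH2:9]` the methoxy group stands on C3, an inner carbon of the diene, right next to the methylene end C9. The other methylene end, C2, is attached through C7, which bears one hydrogen, and C2 carries hydrogens alone. The aldehyde `FC(F)(F)[CH:1]=[O:6]` has a trifluoromethyl group on its carbonyl carbon C1, beside one hydrogen and the carbonyl oxygen O6. The whole change as drawn is `CO[C:3]([CH:7]=[CH2:2])=[CH2:9].FC(F)(F)[CH:1]=[O:6]>>CO[C:3]1=[CH:7][CH2:2][O:6][C@H:1](C(F)(F)F)[CH2:9]1`. As drawn, from left to right, this step is a hetero-Diels-Alder reaction of a diene with a heterodienophile.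

Two bonds form between the molecules. The methylene end C9 joins the carbonyl carbon C1, and the new bond C9-C1 links the carbon next to the methoxy-bearing C3 to the carbon that holds the trifluoromethyl group. At the other end of the diene, the methylene C2 joins the carbonyl oxygen, and C2-O6 is the other new bond. Inside the diene, C9-C3 drops to a single bond, C7-C2 drops to a single bond, and C3-C7 rises to a double bond. In the aldehyde, C1-O6 drops to a single bond. No bond breaks outright and no atom leaves: every atom of both molecules stays in the product. The product `CO[C:3]1=[CH:7][CH2:2][O:6][C@H:1](C(F)(F)F)[CH2:9]1` has a new six-membered ring with O6 as its one oxygen. C3 keeps its methoxy group and now carries the ring's one double bond, to C7. C1 keeps the trifluoromethyl group and its hydrogen, is now bonded to C9 and O6, and is drawn as a stereocentre of one defined configuration.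

Counted from the separated molecules: electronic energies, gas phase, geometries from B3LYP-D3(BJ)/def2-SVP throughout. Between B3LYP-D3(BJ)/def2-SVP and ωB97M-V/def2-TZVP this step's barrier moves by +6.3 kcal/mol: from 6.9 kcal/mol to 13.2 kcal/mol. Among the 638 steps of its class computed alike the median move is +5.2 kcal/mol; between +1.3 kcal/mol and +9.4 kcal/mol lie eight of ten: this step lies inside that span. In eight of ten or more of these steps the class's median, added to the barrier at B3LYP-D3(BJ)/def2-SVP, gave the barrier at ωB97M-V/def2-TZVP to within 4.2 kcal/mol: on a next step of the class computed alike allow for that much. Tried on this step: 12.1 kcal/mol expected, 13.2 kcal/mol found at ωB97M-V/def2-TZVP: off by 1.1 kcal/mol, inside the allowance.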